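The bonds to make and break in `COc1cccc([C:7]2=[C:3](C(F)(F)F)[CH2:1][O:8][C:5](=O)[CH2:9]2)c1>>COc1cccc([C:7]([C:3](C(F)(F)F)=[CH2:1])=[CH2:9])c1.O=[C:5]=[O:8]`: C9-C5 and C1-O8 break, and no pair of atoms unbonded in the reactant ends up bonded. As drawn, from left to right, this step is a retro-hetero-Diels-Alder loss of carbon dioxide from a 3,6-dihydro-2-pyranone to a diene. The reactant `COc1cccc([C:7]2=[C:3](C(F)(F)F)[CH2:1][O:8][C:5](=O)[CH2:9]2)c1` is a cyclic ester with a six-membered ring of five carbons and one oxygen, running C7, C3, C1, O8, C5, C9 and closing back onto C7. C5 is the carbonyl carbon of the ester, and O8 is its ring oxygen. C7-C3 is the one carbon-carbon double bond in the ring. C7 bears a meta-methoxyphenyl group, and C3 bears a trifluoromethyl group. C1 and C9 are the two methylene carbons of the ring, each carrying one of the bonds that break: C1-O8 joins a methylene carbon to the ester oxygen, and C9-C5 joins a methylene carbon to the carbonyl carbon. Each methylene carbon has a substituted alkene carbon as its other ring neighbour, C3 for C1 and C7 for C9. On the carbon side, C9-C7 rises to a double bond, C3-C1 rises to a double bond, and C7-C3 drops to a single bond. The result is the diene `[CH2:9]=[C:7]([C:3](=[CH2:1])C(F)(F)F)c1cccc(OC)c1`, a four-carbon chain C9, C7, C3, C1 with a methylene at each end and both substituents on its inner carbons. O8-C5 rises to a double bond, and C5 leaves with its two oxygens as carbon dioxide, `O=C=O`. The level is B3LYP-D3(BJ)/def2-SVP throughout, and the kind of energy is electronic; a solvent model enters by single points alone, on the geometries optimised in the gas phase; every barrier is taken from the reactant at its lowest located minimum. For this step a barrier of 37.4 kcal/mol in the gas phase stands beside one of 37.0 kcal/mol in a conductor-like polarizable continuum model of toluene: the change of medium shifts the barrier by -0.4 kcal/mol. With 493 steps of this class counted, the median shift of the barrier is -1.2 kcal/mol; eight of ten lie between -2.2 kcal/mol and -0.4 kcal/mol; this step is one of the counted; it lies at the upper edge of that span. With a further step of the class in view, the barrier in the conductor-like model of toluene is estimated as the one in the gas phase less 1.2 kcal/mol; the margin that goes with the estimate is 1.0 kcal/mol, the span's greatest distance from the median; the margin takes up the spread of the shift: how near a continuum model comes to a real solvent is another matter; the margin of this class is larger than half of its median shift (1.0 kcal/mol against 1.2 kcal/mol): in eight of ten counted steps the barrier shifts the same way, by -2.2 kcal/mol at one end and -0.4 kcal/mol at the other. This step's barrier by the rule is 37.4 kcal/mol less 1.2 kcal/mol, which is 36.2 kcal/mol; in the conductor-like model of toluene the calculation finds 37.0 kcal/mol, so that 0.8 kcal/mol lies between the two, inside the margin; with nothing taken off the gap would be 0.4 kcal/mol: on this step the rule does worse than leaving the barrier as it is.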